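The ring of atoms in which the bonds change has six members at the saddle point of this reaction: `N#C[C:9]1=[CH:6][CH:1]=[CH:5]CC1.COC(=O)[C:7]#[C:4]C(F)(F)F>>COC(=O)[C:7]1=[C:4](C(F)(F)F)[C@H:5]2CC[C@:9]1(C#N)[CH:6]=[CH:1]2`. The step drawn here, read from left to right, is a Diels-Alder reaction with an alkyne as the dienophile. Turning an acyl group about its bond to the alkyne carbon can give more than one saddle point, and only one of them is given here, so its barrier is not shown to be the lowest; in a check of twelve reactions of ester and ketone alkynes (b3lyp-d3bj with def2-svp, three starts each, one group turned) two or three were found, the next about as high as the lowest on ten.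

Which atoms of the two molecules make up that ring? C9, C6, C1 and C5 come from the diene, C7 and C4 from the dienophile.

What is the diene? It is `N#C[C:9]1=[CH:6][CH:1]=[CH:5]CC1`, a six-membered carbon ring. Its double bonds are C9-C6 and C1-C5, with the single bond C6-C1 between them. C9 bears the cyano group, while C6, C1 and C5 bear one hydrogen each. Two methylene carbons link C5 to C9 and close the ring.

What is the dienophile? It is `COC(=O)[C:7]#[C:4]C(F)(F)F`. Its triple bond is C7-C4; C7 bears the methyl ester group and C4 the trifluoromethyl group.

Which bonds are new? Two bonds form: C9-C7 joins the carbon with the cyano group to the carbon with the ester group, and C5-C4 joins a carbon with one hydrogen to the carbon with the trifluoromethyl group.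

What becomes of the bonds already there? C9-C6 drops to a single bond. C1-C5 drops to a single bond. C6-C1 rises to a double bond. C7-C4 drops from a triple to a double bond.

What does the product, `COC(=O)[C:7]1=[C:4](C(F)(F)F)[C@@H:5]2[CH:1]=[CH:6][C@@:9]1(C#N)CC2`, have that the reactants lack? It is a bridged bicycle: C9 and C5 are bridgehead carbons, linked by three bridges of two carbons each, namely C6-C1, C7-C4 and the methylene pair. C9 now bears the cyano group and three ring carbons, and C5 one hydrogen and three ring carbons. C7 and C4 now each bear a bridgehead carbon.

The two barriers are taken from the separated molecules; one level serves throughout, B3LYP-D3(BJ)/def2-SVP, for geometries and harmonic frequencies too; free energies are for ideal gases at 1 atm each, 298.15 K; in this class two molecules meet at the saddle point. To the electronic barrier are added the changes in zero-point energy and thermal enthalpy and the entropy term, which is minus the temperature times the change in entropy. +16.6 kcal/mol: that is the correction of this step, whose barrier is 5.5 kcal/mol in electronic energy and 22.1 kcal/mol in free energy. By itself the entropy term is +15.9 kcal/mol: two molecules that moved freely are one unit at the saddle point, and that motion is now vibration. Over 377 counted steps of the class: a median correction of +13.5 kcal/mol, +11.9 kcal/mol to +15.3 kcal/mol for four in five; this step's correction lies over that range. The class's lesson for a further step: electronic barrier plus 13.5 kcal/mol for the barrier in free energy; a margin of 1.8 kcal/mol covered at least four in five counted steps. Tried on this step: 5.5 kcal/mol and 13.5 kcal/mol add up to 19.0 kcal/mol; the calculation gives 22.1 kcal/mol: 3.1 kcal/mol off, outside the margin. With the geometries unchanged, a better level, ωB97M-V/def2-TZVP, gives this step an electronic barrier of 13.1 kcal/mol.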